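Student: When this sulfine meets this alkyne, which atoms join up, and how does the energy run along the path?

Tutor: Let us begin at the reactant end of the path and take the drawings slowly, one partner at a time. Here is the whole step: `CC(C)/[CH:8]=[S+:3]/[O-:5].c1coc([C:4]#[CH:1])c1>>CC(C)[C@@H:8]1[S:3][O:5][CH:1]=[C:4]1c1ccco1`. As drawn, from left to right, this step is a 1,3-dipolar cycloaddition of a sulfine (a thiocarbonyl oxide) to an alkyne.

The sulfine is `CC(C)/[CH:8]=[S+:3]/[O-:5]`. C8 carries the isopropyl group and one hydrogen, and a double bond joins it to S3. S3 in turn carries O5, with a formal plus charge on S3 and a formal minus charge on O5. The alkyne is `c1coc([C:4]#[CH:1])c1`. A triple bond joins C4 to C1; C4 carries the furan ring, and C1 carries the terminal hydrogen.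

The product is `CC(C)[C@@H:8]1[S:3][O:5][CH:1]=[C:4]1c1ccco1`. It holds a ring of five atoms, in the sequence C8, S3, O5, C1, C4, and the formal charges are gone. Two bonds form, C8-C4 and O5-C1. C8-S3 drops to a single bond, and C4-C1 drops to a double bond. The isopropyl group stays on C8 and the furan ring stays on C4.

Two conventions serve for everything that comes next. The bond orders are of Wiberg's kind, in the IAO basis. Unless something else is named, an energy here is an electronic energy at B3LYP-D3(BJ)/def2-SVP in the gas phase, and a barrier is counted from the complex of the two partners.

Take the pair C8 and C4, and the pair O5 and C1: 1% into the stretch of the path in which the bonds change, the electronic energy at B3LYP-D3(BJ)/def2-SVP in the gas phase stands at 8.8 kcal/mol above the complex of the two partners; C8-C4 is 2.78 Å long (bond order 0.05), O5-C1 is 2.43 Å long (0.08).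

Where does the transition state lie? The transition state lies at 39% of the stretch of the path in which the bonds change. Judged by how far the bond changes have come, the transition state is early.

How high is that point? The calculation gives a barrier of 18.0 kcal/mol in electronic energy above the complex of the two partners at B3LYP-D3(BJ)/def2-SVP in the gas phase. Beside it stands a barrier of 26.1 kcal/mol in electronic energy above the complex of the two partners at ωB97M-V/def2-TZVP//B3LYP-D3(BJ)/def2-SVP in the gas phase.

Do C8-C4 and O5-C1 change together, or one after the other? C8-C4 reaches half of its change at 54% of the stretch of the path in which the bonds change, and O5-C1 reaches half of its change at 50% of that stretch. Along the path the bonds change in one stage.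

Now look at C8-C4 and O5-C1 again, at the transition state itself: 39% into the stretch of the path in which the bonds change, the electronic energy at B3LYP-D3(BJ)/def2-SVP in the gas phase stands at 18.0 kcal/mol above the complex of the two partners; C8-C4 is 2.41 Å long (bond order 0.28), O5-C1 is 1.98 Å long (0.38).

At 39% of that stretch the path is not yet at its end: the energy there lies 77.9 kcal/mol above the minimum at the product end of the path. The step as a whole has a reaction energy in electronic energy between the minima at the two ends of the path at B3LYP-D3(BJ)/def2-SVP in the gas phase that comes to -59.9 kcal/mol. The def2-SVP basis is too small for the bonds of oxidised sulfur. With the geometries unchanged, a better level, ωB97M-V/def2-TZVP, gives this step a reaction energy of -49.8 kcal/mol.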